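`Cl[c:5]1o[cH:6][cH:2][cH:7]1.c1csc([CH:8]=[O:9])c1`

On C5 of the furan ring sits either a chlorine (`Cl[c:5]1[cH:7][cH:2][cH:6]o1`, the chloro member) or a methoxy group (`CO[c:5]1[cH:7][cH:2][cH:6]o1`, the methoxy member), while C6, at the other side of the ring oxygen, carries hydrogen. The partner in both reactions is `[O:9]=[CH:8]c1cccs1`, with the thiophene ring on the carbonyl carbon C8 and the carbonyl oxygen labelled O9. The rest of the two reactions is identical. C6-C8 and C5-O9 form and C8-O9 drops to a single bond. In the furan ring C2-C7 rises to a double bond, and C6-C2 and C7-C5 drop to single bonds. The varied group therefore stands directly on a reacting atom, the carbon where the new bond to O9 closes.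

The forecaster reasoned that the aldehyde would be the electron-poor partner, so the barrier should depend mainly on how electron-rich the furan would be. The forecaster expected the lone pair of the methoxy oxygen to raise the furan's occupied frontier orbital and to stabilize positive charge at C5. It reasoned that a chlorine would pull electrons out of the ring and offer much weaker lone-pair donation. The forecaster concluded that the methoxy member would have the lower barrier, and it guessed a figure for the gap.

Barriers are counted from the separated molecules; unless something else is named they are given in electronic energy, in the gas phase, at ωB97M-V/def2-TZVP//B3LYP-D3(BJ)/def2-SVP. The blind forecast that the methoxy member would have the lower barrier holds: the barrier in electronic energy above the separated molecules at ωB97M-V/def2-TZVP//B3LYP-D3(BJ)/def2-SVP in the gas phase for the methoxy member, 17.1 kcal/mol, is lower than that for the chloro member, 26.5 kcal/mol. As for the size of the gap, the blind forecast of 5.0 kcal/mol for the gap by which the methoxy member would lie below the other, both barriers taken in electronic energy above the separated molecules at ωB97M-V/def2-TZVP//B3LYP-D3(BJ)/def2-SVP in the gas phase, came out 4.4 kcal/mol too small. Set member against member, the barrier in electronic energy above the separated molecules at ωB97M-V/def2-TZVP//B3LYP-D3(BJ)/def2-SVP in the gas phase of the chloro member lies 9.4 kcal/mol above that of the methoxy member. For comparison, the barrier in electronic energy above the separated molecules at B3LYP-D3(BJ)/def2-SVP in the gas phase for the methoxy member, 16.5 kcal/mol, is lower than that for the chloro member, 26.0 kcal/mol.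

Now the transition states, where the reacting atoms form a ring of six atoms, exo in both members. The group sits on C5. The bond to look at next is C5-O9, the one closing on that carbon. In the optimised structures, C5-O9 at the transition state of the methoxy member, 2.06 Å, is longer than that bond at the transition state of the chloro member, 1.94 Å. Then the bond at the opposite end of the ring: C6-C8 at the transition state of the methoxy member, 1.84 Å, is shorter than that bond at the transition state of the chloro member, 1.90 Å.

A note on scale before going on: the bond orders are of Wiberg's kind, in the IAO basis, at B3LYP-D3(BJ)/def2-SVP. The mean share of their change in bond order that the two forming bonds have made at the transition state of the methoxy member, 50%, and that at the transition state of the chloro member, 53%, are about the same. Inside one member, at the transition state of the methoxy member, C5-O9 is less advanced than C6-C8. How evenly do the two forming bonds move? The synchronicity at the transition state of the chloro member, 0.82, is larger than that at the transition state of the methoxy member, 0.68. The transition state is central in both members.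

Now the end of the step, the bridged products `Cl[C@@:5]12[CH:7]=[CH:2][C@@H:6](O1)[C@@H:8](c1cccs1)[O:9]2` and `CO[C@@:5]12[CH:7]=[CH:2][C@@H:6](O1)[C@@H:8](c1cccs1)[O:9]2`, with C5 bonded to the ring oxygen, to O9 and to the group. In the calculation, the reaction energy in electronic energy between the separate, relaxed molecules of the two sides at ωB97M-V/def2-TZVP//B3LYP-D3(BJ)/def2-SVP in the gas phase for the chloro member, 2.8 kcal/mol, is higher than that for the methoxy member, -3.2 kcal/mol.

And the C5-O9 distance at the transition state: does it go along with the barrier in this pair?

In this pair the lower barrier in electronic energy above the separated molecules at ωB97M-V/def2-TZVP//B3LYP-D3(BJ)/def2-SVP in the gas phase goes with the longer C5-O9 distance at the transition state.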